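`C[C:6]1=[CH:3][C@H:1](c2ccccc2)[S:8](=O)(=O)[CH2:4]1>>C[C:6](/[CH:3]=[CH:1]/c1ccccc1)=[CH2:4].O=[S:8]=O`

`CC(=O)[C:6]1=[CH:3][C@H:1](c2ccccc2)[S:8](=O)(=O)[CH2:4]1>>CC(=O)[C:6](/[CH:3]=[CH:1]/c1ccccc1)=[CH2:4].O=[S:8]=O`

As drawn, from left to right, either reaction is a cheletropic loss of sulfur dioxide from a 3-sulfolene to a diene.

What stays the same in the methyl member and the acetyl member is the skeleton: a five-membered ring of four carbons and one sulfur, with one carbon-carbon double bond in it and two oxygens on the sulfur. Going round the ring, S8 is bonded to C1 and to C4. C1 is a stereocentre carrying a phenyl group and one hydrogen. It is joined to C3, a ring carbon with one hydrogen, and C3 is double-bonded to C6. C6 is joined to C4, a methylene that closes the ring back to S8.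

In both reactions, C1-S8 and C4-S8 break, and S8 leaves with its two oxygens as sulfur dioxide. As drawn, C1-C3 rises to a double bond, C6-C4 rises to a double bond and C3-C6 drops to a single bond.

The one group that is changed sits on C6: a methyl group in the methyl member, an acetyl group in the acetyl member. C6 keeps both of its ring neighbours, and it stands next to C4, which loses its bond to S8. The organic product is an open-chain diene with the phenyl group on C1, a methylene end at C4, and the methyl or acetyl group still on C6.

For either member a barrier is the height above the reactant at its lowest located minimum; no structure is optimised anew for either level: the geometries are those of B3LYP-D3(BJ)/def2-SVP; electronic energy and the gas phase hold for every barrier here; no lower barrier is named where the two lie within 1.0 kcal/mol.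

The barriers at B3LYP-D3(BJ)/def2-SVP are 16.1 kcal/mol for the methyl member and 14.1 kcal/mol for the acetyl member, a gap of 2.0 kcal/mol with the acetyl member as the lower.

At ωB97M-V/def2-TZVP, the methyl member has a barrier of 29.9 kcal/mol and the acetyl member one of 28.0 kcal/mol, a gap of 1.9 kcal/mol with the acetyl member as the lower.

The methyl member's barrier moves by +13.8 kcal/mol from B3LYP-D3(BJ)/def2-SVP to ωB97M-V/def2-TZVP, the acetyl member's by +13.9 kcal/mol; with its sign, as the acetyl member's barrier less the methyl member's, the gap reads -2.0 kcal/mol and then -1.9 kcal/mol: a move of 0.1 kcal/mol.

Over 397 counted pairs, made of 293 reactions of this class, a gap moves by 0.6 kcal/mol in the median where a barrier moves by 13.9 kcal/mol (sizes alone), and by 1.1 kcal/mol or less in eight pairs of ten; of the 225 pairs whose gap is called at B3LYP-D3(BJ)/def2-SVP, the order is kept at ωB97M-V/def2-TZVP by 188, turned round by none and too close to call for 37; this pair is among those counted.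

With a further pair of the class in view, the gap at ωB97M-V/def2-TZVP is estimated as the gap at B3LYP-D3(BJ)/def2-SVP, plus or minus 1.1 kcal/mol in eight cases of ten; a barrier by itself moves by 13.9 kcal/mol in the median, at least twice as far as a gap (0.6 kcal/mol); these numbers leave aside how near either level comes to the truth.

This pair's own move of the gap, 0.1 kcal/mol, lies within the 1.1 kcal/mol of eight in ten; the acetyl member has the lower barrier at B3LYP-D3(BJ)/def2-SVP and at ωB97M-V/def2-TZVP alike: the order holds.

How often such an estimate holds was counted on some computed cases of the class; for further cases it may hold less often.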